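The forecaster could see a drawing and the bonds marked as changing. It could see no number from the calculation. The drawn reaction is `c1cc(CNC[C@H]2C[C@H]2[N:1]2CCN(CC2)C)ccc1Cl.[CH3:2][Br:9]>>[CH3:2][N+:1]1([C@H]2[C@@H](CNCc3ccc(cc3)Cl)C2)CCN(CC1)C.[Br-:9]`.

On the left stand the substrate and the bromomethane. N1 is a ring nitrogen that bears the cyclopropyl ring and two ring methylene carbons, and the other ring nitrogen carries a methyl group. The cyclopropyl ring also bears a side chain with a secondary amine and a chlorobenzyl group. C2 is the methyl carbon, bonded to Br9. The new bond N1-C2 forms and C2-Br9 breaks. In the product N1 has four carbon neighbours and a formal positive charge, and Br9 is a bromide ion.

The change drawn is a substitution of halide by a tertiary amine.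

The forecaster reasoned that two neutral partners must pay for the charges they create. It expected N1 to attack C2 from behind. The forecaster argued that a nitrogen with three carbon groups should be a good nucleophile. It reasoned that the large substrate should help to carry the positive charge. The forecaster thought the cyclopropyl group would weaken N1 as a donor. It assumed the second ring nitrogen would draw a touch of electron density through the ring. The side-chain amine hydrogen might reach the departing bromide and help it, if the chain could fold. The forecaster expected bromide to leave more easily than chloride would. It judged that these points would net out in a single figure for the barrier. The forecaster pictured C2-Br9 clearly stretched at the transition state, with N1-C2 clearly longer than in the product. It reasoned that a tertiary amine should reach the transition state somewhat earlier than ammonia would.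

A neural network potential named OrbMol v2 provided both geometries and energies. Numbers mean gas-phase free energy (298 K, 1 atm, Grimme's treatment of low modes), counted from the complex of both partners, save where noted.

The step faces a barrier of 23.1 kcal/mol. The blind forecast of 19.0 kcal/mol for the barrier lies 4.1 kcal/mol under the calculated value. The path was followed from a single starting conformer.

Now the geometry around the methyl carbon. The calculation finds N1-C2-Br9 at 177° in the transition structure. Charges and Wiberg bond orders were computed with GFN2-xTB. The two changing bonds carry a bond order of 0.62 for C2-Br9 in the transition structure and a bond order of 0.32 for N1-C2.

For the breaking bond, the computed structures give C2-Br9 at 1.95 Å at the path's reactant end and a C2-Br9 distance of 2.42 Å at the transition state. The guess of 2.48 Å for C2-Br9 is 0.06 Å longer than the calculated value.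

The forming bond measures an N1-C2 distance of 1.50 Å in the path's last minimum and an N1-C2 distance of 2.02 Å at the saddle. The guess of 2.08 Å for N1-C2 is 0.06 Å longer than the calculated value. The potential stands in for ωB97M-V with def2-TZVPD.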